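Look at the groups around the sulfur in this drawing: `COC[C:5]1=[CH:6][C@@H:2](C)[S:1](=O)(=O)[CH2:8]1>>COC[C:5](/[CH:6]=[CH:2]\C)=[CH2:8].O=[S:1]=O`. As drawn, from left to right, this step is a cheletropic loss of sulfur dioxide from a 3-sulfolene to a diene.

What stands on the left? One molecule, the five-membered cyclic sulfone `COC[C:5]1=[CH:6][C@@H:2](C)[S:1](=O)(=O)[CH2:8]1`. Its sulfur, S1, is flanked by two different carbons: C2 carries a methyl group and is a stereocentre as drawn, and C8 is a plain methylene. Next to these lie the two alkene carbons, where C6 bears a hydrogen and C5 carries the methoxymethyl group.

What stands on the right? Two molecules: the open-chain diene `C=C(/C=C\C)COC` and sulfur dioxide, `O=[S:1]=O`, which is S1 with its two oxygens.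

Which bonds are gone? C2-S1 breaks and C8-S1 breaks, and the ring opens. Which bonds are new? No atoms that were apart become bonded; the change lies between carbons that were already neighbours. C2-C6 rises to a double bond, C5-C8 rises to a double bond, and C6-C5 drops to a single bond.

What becomes of the groups? C2 is no stereocentre on the right, and C2-C6 is drawn cis, with the methyl group and C5 on the same side of it. The methoxymethyl group stands on C5, an inner carbon of the diene, beside the terminal methylene C8.

Everything here is at B3LYP-D3(BJ)/def2-SVP in the gas phase, the geometries and harmonic frequencies too; both reaction energies are differences between the separate, relaxed molecules of the two sides, product side less reactant side; throughout this class one molecule becomes two; 298.15 K, every species an ideal gas at 1 atm. In electronic energy the reaction energy is 11.3 kcal/mol, in free energy -4.6 kcal/mol: this step's correction comes to -15.9 kcal/mol. By itself the entropy term is -13.8 kcal/mol: each of the two products has translation and rotation of its own, where the one reactant had a single share; the rest of the correction, -2.1 kcal/mol, is zero-point energy and thermal enthalpy. Taking every class together, over 8,144 computed steps in which one molecule becomes two, none larger than 24 non-hydrogen atoms, the corrections centre on a median of -15.1 kcal/mol, with four in five between -17.1 kcal/mol and -13.3 kcal/mol; where no class is known, take 15.1 kcal/mol off the electronic reaction energy and keep a margin of 2.0 kcal/mol. The margin is too narrow for some kinds of splitting, though, which take off about 18 kcal/mol. Counting this class alone, 493 steps give a median correction of -16.5 kcal/mol, four in five between -17.4 kcal/mol and -15.9 kcal/mol; this step's own correction lies at the upper end of that range. The finer rule puts the reaction energy in free energy of a further step of the class at its electronic reaction energy less 16.5 kcal/mol, margin 0.9 kcal/mol, that range's farthest reach from its median; the margins told here describe the correction's spread, not the reaction energy's accuracy. Here the rule by the count of molecules yields -3.8 kcal/mol and the calculation -4.6 kcal/mol: a gap of 0.8 kcal/mol, inside that rule's margin of 2.0 kcal/mol. The class's rule on this step: 11.3 kcal/mol less 16.5 kcal/mol gives -5.2 kcal/mol, 0.6 kcal/mol from the computed -4.6 kcal/mol, inside the class's margin of 0.9 kcal/mol; on this step the class's rule is the closer of the two. On the same geometries the more reliable ωB97M-V/def2-TZVP gives this step an electronic reaction energy of +21.5 kcal/mol. In free energy that makes +5.6 kcal/mol, which is uphill, not downhill.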